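Bonds to make and break in `c1c[c:1]([N:8]=[N+:7]=[N-:5])[n:3]cc1C1OCCO1>>c1c[c:1]2[n:8][n:7][n:5][n:3]2cc1C1OCCO1`: N3-N5 forms, and no bond breaks. As drawn, from left to right, this step is an azide-tetrazole ring closure. Reactant first: a pyridine ring with an azide group on C1, the ring carbon right next to the ring nitrogen N3. The azide chain runs from C1 through N8, the nitrogen attached to the ring, to N7, the central nitrogen with a formal plus charge, and ends at N5, the terminal nitrogen with a formal minus charge. N3 is uncharged as drawn and has two ring neighbours. Across the pyridine ring from C1, a dioxolane ring is attached through its carbon between the two oxygens. New in the product: a five-membered tetrazole ring made of C1, N8, N7, N5 and N3, fused to the six-membered ring through C1 and N3. N3 now bears three ring bonds, N5 sits between N7 and N3, and the formal charges of the azide are gone. C1-N8, drawn single in the azide, and N7-N5, drawn double there, are both bonds of the new ring. The geometries come from B3LYP-D3(BJ)/def2-SVP; the barriers, electronic energies in the gas phase, count from the reactant at its lowest located minimum. This step's barrier reads 23.2 kcal/mol at M06-2X/def2-TZVP and 19.7 kcal/mol at ωB97M-V/def2-TZVP, a move by -3.5 kcal/mol. For that change the class's median is -3.4 kcal/mol over 430 steps computed alike; eight of ten lie between -3.6 kcal/mol and -2.9 kcal/mol; this step lies inside that span. Take the barrier at M06-2X/def2-TZVP of a next step computed alike and add the median of its class; the barrier at ωB97M-V/def2-TZVP should lie within 0.5 kcal/mol of that: for eight of ten or more of the counted steps the allowance was enough. If nothing is added, this step's barrier at M06-2X/def2-TZVP is 3.5 kcal/mol off the one at ωB97M-V/def2-TZVP; counting the median in, the sum is 19.8 kcal/mol, the distance 0.1 kcal/mol: within the allowance. The 430 steps counted include this step.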